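Before anything else, look at what sits on the reacting atoms in this reaction: `O[C@H:9]1[CH2:1][CH2:8][C@H:2]1O>>[CH2:1]=[CH2:8].O/[CH:9]=[CH:2]\O`. The steps classed with this one are steps that start from one molecule, taken from two public data sets and computed anew; they share one pattern of bonds with it: two carbon-carbon bonds break and two carbon-carbon single bonds become double bonds. The sorting looks at the changing bonds and at which of them share an atom, at nothing beyond in the molecule; the members hold up to 10 non-hydrogen atoms.

What do you find on the four ring carbons of the reactant? C9 and C2 each carry a hydroxyl group and one hydrogen, and these two carbons are bonded to each other. C1 and C8 are methylene carbons, also bonded to each other. Read round the drawing and you have a cyclobutane ring in the order C9, C1, C8, C2, with the two hydroxyl groups on neighbouring carbons, both of which are drawn as stereocentres. Which bonds break? C9-C1 and C8-C2, the two ring bonds that each join a hydroxyl-bearing carbon to a methylene carbon. And what becomes of the two ring bonds that remain? C9-C2 rises to a double bond, and C1-C8 rises to a double bond. Where you had one ring, you now have two molecules. One is ethene, built from C1 and C8. The other is an enediol, with its two hydroxyl groups drawn on the same side of the new double bond.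

On geometries from B3LYP-D3(BJ)/def2-SVP throughout: electronic energies in the gas phase, with barriers from the minimum at the reactant end of the path. This step's barrier reads 96.2 kcal/mol at M06-2X/def2-TZVP and 96.8 kcal/mol at ωB97M-V/def2-TZVP, a move by +0.6 kcal/mol. That move has a median of +2.1 kcal/mol in its class (67 steps computed alike) and runs from -0.6 kcal/mol to +3.0 kcal/mol in eight of ten: this step lies inside that span. A median move of +2.1 kcal/mol is less than the scatter around it: the allowance counts for more than the median; for a next step computed alike expect the barrier at ωB97M-V/def2-TZVP within 2.7 kcal/mol of its barrier at M06-2X/def2-TZVP plus the class's median: in the class itself that held for eight of ten or more of the steps. Left as it stands, this step's 96.2 kcal/mol at M06-2X/def2-TZVP lies 0.6 kcal/mol from its barrier at ωB97M-V/def2-TZVP; once the median is added the distance is 1.5 kcal/mol (the sum: 98.3 kcal/mol): within the allowance; on this step the median added makes the miss larger, not smaller. This step belongs to the 67 steps counted.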